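Reactant end of the path: two partners, every bond as drawn on the left. The step as drawn is `C[CH:4]=[N+:6]=[N-:1].CS(=O)(=O)/[CH:7]=[CH:2]/C>>CS(=O)(=O)[C@@H:7]1[C@@H:4](C)[N:6]=[N:1][C@H:2]1C`.

As drawn, from left to right, this step is a 1,3-dipolar cycloaddition of a diazo compound to an alkene.

Reading the left side, C4 carries a methyl group and one hydrogen and is doubly bonded to N6. N6 bears the formal positive charge and is doubly bonded to the terminal N1, which bears the formal negative charge. In the other partner, C7 and C2 are joined by a double bond, C7 carries the sulfonyl group and C2 carries a methyl group.

Reading the right side, C4 is bonded to C7 and N1 is bonded to C2, and these links close a ring of five atoms: C4, N6, N1, C2, C7. Two bonds form, C4-C7 and N1-C2. C4-N6 drops to a single bond, and C7-C2 drops to a single bond. N6 and N1 stay drawn as a double bond inside the ring, and the formal charges are gone.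

Two things are open for me here: where the transition state lies on the path, and how the two new bonds are timed against each other.

Conventions for everything below: the level is B3LYP-D3(BJ)/def2-SVP in the gas phase, the energies are given in electronic energy and a barrier is counted from the complex of the two partners, unless something else is named. Likewise, bond orders are Wiberg bond orders in the IAO basis and charges are IAO charges.

Look at C4-C7 and N1-C2 near the reactant side of the stretch: at 4% of the stretch of the path in which the bonds change, the electronic energy at B3LYP-D3(BJ)/def2-SVP in the gas phase is 4.2 kcal/mol above the complex of the two partners, with C4-C7 at 2.75 Å (bond order 0.06), N1-C2 at 2.61 Å (0.07).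

Where does the transition state lie? The transition state is reached at 44% of the stretch of the path in which the bonds change.

How high is that saddle point? The climb to it comes out as a barrier of 11.8 kcal/mol at B3LYP-D3(BJ)/def2-SVP in the gas phase, in electronic energy, above the complex of the two partners. Beside it stands a barrier of 13.1 kcal/mol at ωB97M-V/def2-TZVP//B3LYP-D3(BJ)/def2-SVP in the gas phase, in electronic energy, above the complex of the two partners.

How far have the bond changes come at that point? Judged by how far the bond changes have come at the transition state, 34% on average (under 40% early, over 60% late), the transition state is early; the per cent of the stretch says where it lies on the way, which is another measure.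

Do C4-C7 and N1-C2 change together or one after the other? Along the path C4-C7 and N1-C2 change together.

And at the transition state, which of the two has come further? At the transition state, N1-C2 and C4-C7 are about equally far along.

Where on the stretch does each reach the midpoint of its change? C4-C7 has made half of its change by 56% of the stretch of the path in which the bonds change, and N1-C2 has made half of its change by 57% of that stretch.

The path has a single stage.

Now back to C4-C7 and N1-C2: at 97% of the stretch of the path in which the bonds change, the electronic energy at B3LYP-D3(BJ)/def2-SVP in the gas phase is 20.3 kcal/mol below the complex of the two partners, with C4-C7 at 1.64 Å (bond order 0.92), N1-C2 at 1.62 Å (0.89).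

From the point at 97% of that stretch the energy has 8.3 kcal/mol yet to fall to the minimum at the product end of the path.

The step as a whole has a -28.6 kcal/mol reaction energy at B3LYP-D3(BJ)/def2-SVP in the gas phase, in electronic energy, between the minima at the two ends of the path. For steps of this kind the more reliable ωB97M-V/def2-TZVP puts the reaction energy about 8 kcal/mol lower than B3LYP-D3(BJ)/def2-SVP does, which would make it about -37 kcal/mol for this step.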